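Two fluorines on one carbon, a phenyl ring on one end of a triple bond, and a methylene carrying a methyl ester on the other end: those are the groups at the reacting atoms in `F[C:6][F:9].COC(=O)C[C:4]#[C:3]c1ccccc1>>COC(=O)C[C:4]1=[C:3](c2ccccc2)[C@:6]1(F)[F:9]`. The step drawn here, read from left to right, is an addition of a singlet carbene to an alkyne (a cyclopropene forms).

One partner is `F[C:6][F:9]`: a single carbon, C6, that bears two fluorines, one of them labelled F9, and nothing else. As drawn it has two bonds and no formal charge. The other partner is `COC(=O)C[C:4]#[C:3]c1ccccc1`, an alkyne whose two ends differ. C3 bears the phenyl ring directly. C4 bears the methylene, and that methylene is joined to the carbonyl carbon of the ester, whose single-bonded oxygen carries the methyl group. The ester group therefore stands one carbon away from C4, with the methylene as a spacer, while the phenyl ring is attached straight to C3. Neither alkyne carbon bears a hydrogen.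

Two bonds form in this step, C6-C4 and C6-C3, and both of them start from the same carbon. The triple bond C4-C3 drops to a double bond. No atom leaves, and every atom of both partners is found again in `COC(=O)C[C:4]1=[C:3](c2ccccc2)[C:6]1(F)[F:9]`. New in that product is a three-membered ring of C3, C4 and C6, with the double bond inside the ring. C6 now bears its two fluorines and two ring bonds, C3 the phenyl ring, and C4 the methylene with the ester group.

Geometries from B3LYP-D3(BJ)/def2-SVP; on them electronic energies in the gas phase, barriers from the complex of the two partners. The two molecules first bind to a complex that lies 6.5 kcal/mol below them at B3LYP-D3(BJ)/def2-SVP; the saddle point lies above that complex and 1.9 kcal/mol below the separated molecules: hence the barriers here count from the complex. Keep basis-set superposition in mind: with a double-zeta basis, partners that sit close use each other's basis functions, so the complex and the saddle point both come out a few kcal/mol too low relative to the separated molecules. +4.2 kcal/mol: by so much this step's barrier moves from B3LYP-D3(BJ)/def2-SVP, 4.6 kcal/mol, to ωB97M-V/def2-TZVP, 8.8 kcal/mol. For that change the class's median is +3.5 kcal/mol over 111 steps computed alike; eight of ten lie between +2.4 kcal/mol and +5.5 kcal/mol; this step lies inside that span. In eight of ten or more of these steps the class's median, added to the barrier at B3LYP-D3(BJ)/def2-SVP, gave the barrier at ωB97M-V/def2-TZVP to within 2.0 kcal/mol: on a next step of the class computed alike allow for that much. On this step itself 4.6 kcal/mol with the median added gives 8.1 kcal/mol, 0.7 kcal/mol from the 8.8 kcal/mol at ωB97M-V/def2-TZVP: within that allowance; with nothing added the two barriers lie 4.2 kcal/mol apart; this step is one of the 111 steps counted.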